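Which bonds have to be made and broken in `C/[N:8]=[CH:5]/[N-:2][N+:4]#[C:1]c1cccc(C#N)c1>>C[n:8]1[cH:5][n:2][n:4][c:1]1-c1cccc(C#N)c1`?

As drawn, from left to right, this step is a ring closure of an N-imidoyl nitrile imine to a 4H-1,2,4-triazole.

C1-N8 is the one bond that has to be made, and no bond has to be broken outright. The reactant is an open chain in which C1, N4, N2, C5 and N8 stand in that order. C1 carries a phenyl ring with a cyano group meta to the point of attachment, and a triple bond joins it to N4, which bears a formal positive charge. A single bond joins N4 to N2, which bears a formal negative charge. A single bond also joins N2 to C5, a carbon with one hydrogen, and a double bond joins C5 to N8, which carries a methyl group. C1 and N8 are the two ends of the chain, and C1-N8 closes the ring. The product is a neutral five-membered ring. N2-C5 rises to a double bond, and C5-N8 drops to a single bond. C1-N4 is drawn as a double bond on the product side, where the reactant has a triple bond. The formal charges on N2 and N4 are absent from the product.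

One set of geometries, optimised at B3LYP-D3(BJ)/def2-SVP, serves both levels; by reaction energy is meant the difference between the reactant and the product, each at its lowest located minimum; the comparison is of electronic energies in the gas phase. At M06-2X/def2-TZVP this step's reaction energy is -58.3 kcal/mol; at ωB97M-V/def2-TZVP it is -62.2 kcal/mol: a shift of -3.9 kcal/mol. Over 65 counted steps of this class, shifts run from -4.2 kcal/mol to -3.1 kcal/mol in eight cases of ten, with a median of -3.8 kcal/mol; this step, one of those counted, lies inside that span. For a further step in this class, the class's rule gives that step's reaction energy at ωB97M-V/def2-TZVP as the one at M06-2X/def2-TZVP less 3.8 kcal/mol, give or take 0.7 kcal/mol (how far that span reaches from its median); it is the shift's spread that the margin measures: how near either level comes to the true value is another matter. Worked on this step, -58.3 kcal/mol less 3.8 kcal/mol makes -62.1 kcal/mol; the calculation at ωB97M-V/def2-TZVP has -62.2 kcal/mol; the difference, 0.1 kcal/mol, is inside the margin; taken over unchanged, the value at M06-2X/def2-TZVP would lie 3.9 kcal/mol from the one at ωB97M-V/def2-TZVP.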